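Question: starting from `c1ccc([N+:8](=[CH2:2])[O-:4])cc1.C[C:9](C=O)=[CH2:7]>>C[C@:9]1(C=O)[O:4][N:8](c2ccccc2)[CH2:2][CH2:7]1`, which bonds change, in what sequence do they change, and where along the path does the transition state stand?

Answer. The left-hand partner is `c1ccc([N+:8](=[CH2:2])[O-:4])cc1`. Its nitrogen N8 carries a phenyl group and is bonded to the methylene carbon C2 and to the oxygen O4; N8 bears a formal positive charge and O4 a formal negative charge. The right-hand partner is `C[C:9](C=O)=[CH2:7]`. Its methylene end is C7, while C9, at the other end of the double bond, bears a methyl group and a formyl group. The drawing joins the methylene carbon C2 to the methylene carbon C7, and the oxygen O4 to the substituted carbon C9. As drawn, from left to right, this step is a 1,3-dipolar cycloaddition of a nitrone to an alkene.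

The new bonds are C2-C7 and O4-C9. C2-N8 drops to a single bond. C7-C9 drops to a single bond. The product `C[C@@]1(C=O)CCN(c2ccccc2)O1` has a five-membered ring. The drawing leaves the phenyl group and the formyl group as they are. The path followed in the calculation runs through an exo, s-cis transition state, with the formyl group as the reference group for exo.

What remains open is the course of that path. Here the level is B3LYP-D3(BJ)/def2-SVP in the gas phase, energies are told in electronic energy and a barrier is measured from the complex of the two partners, save where something else is named. The bond orders are of Wiberg's kind, in the IAO basis and the charges are IAO charges.

Where does the transition state lie? 38% of the stretch of the path in which the bonds change lies before the transition state. Look at C2-C7 and O4-C9: the point at 38% of the stretch of the path in which the bonds change has an electronic energy at B3LYP-D3(BJ)/def2-SVP in the gas phase of 8.0 kcal/mol above the complex of the two partners, with 2.09 Å for C2-C7 (bond order 0.43), 2.41 Å for O4-C9 (0.20). The step faces an 8.0 kcal/mol barrier at B3LYP-D3(BJ)/def2-SVP in the gas phase, in electronic energy, above the complex of the two partners; next to it stands a 13.3 kcal/mol barrier at ωB97M-V/def2-TZVP//B3LYP-D3(BJ)/def2-SVP in the gas phase, in electronic energy, above the complex of the two partners.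

Which of the two new bonds has come further at the transition state? At the transition state, C2-C7 is further along than O4-C9. How far have the two forming bonds come there? At the transition state the two forming bonds stand, on average, at 32% of their change in bond order; under 40% counts as early and over 60% as late, so it is early; the per cent of the stretch measures something else, the place on the way.

Do the two new bonds change together or one after the other? Along the path C2-C7 changes before O4-C9. The path has a single stage. At what place on the path is each new bond half changed? C2-C7 is half changed at 42% of the stretch of the path in which the bonds change, and O4-C9 is half changed at 69% of that stretch.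

Then look again at C2-C7 and O4-C9: the point at 98% of the stretch of the path in which the bonds change has an electronic energy at B3LYP-D3(BJ)/def2-SVP in the gas phase of 18.8 kcal/mol below the complex of the two partners, with 1.55 Å for C2-C7 (bond order 0.97), 1.62 Å for O4-C9 (0.80). The path goes on beyond the point at 98% of that stretch: the energy there is still 5.9 kcal/mol above the minimum at the product end of the path. The step has a reaction energy of -24.7 kcal/mol at B3LYP-D3(BJ)/def2-SVP in the gas phase, in electronic energy, between the minima at the two ends of the path.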